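`N[C:5](=O)[CH:1](C(O)[C:6](O)=[O:3])[NH2:4]`

A ring of six reacting atoms, C5, C1, N4, H4, O3 and C6, carries every bond change of the step at its saddle point: `N[C:5](=O)[CH:1](C(O)[C:6](O)=[O:3])[NH2:4]>>[H]/[N:4]=[CH:1]/C(O)[C:6](O)([OH:3])[C:5](N)=O`. The steps classed with this one are steps that start from one molecule, taken from a public data set and computed anew; they share one pattern of bonds with it: a carbon-carbon bond forms, a hydrogen-oxygen bond forms, a carbon-carbon bond breaks, a hydrogen-nitrogen bond breaks, a carbon-nitrogen single bond becomes a double bond and a carbon-oxygen double bond becomes a single bond. For the class it counts which bonds change and which of them share an atom, nothing else in the molecule; no member has more than 10 non-hydrogen atoms. The reactant is an open chain of four carbon atoms with a functional group at each end. C5, at one end, is the carbonyl carbon of a primary amide group. C6, at the other end, is the carbon of a carboxylic acid group, and O3 is its carbonyl oxygen. C1 bears C5, the amino nitrogen N4 and one hydrogen, and its remaining bond runs to a carbon that carries a hydroxyl group, one hydrogen and C6. N4 bears two hydrogens, and H4 is one of them. The two carbon-carbon bonds that change share C5: C1-C5 breaks and C6-C5 forms. H4 is the shared atom of the next pair: N4-H4 breaks and O3-H4 forms. C1-N4 rises to a double bond, and C6-O3 drops to a single bond. The product is an imine in which C1 bears N4 by the new double bond, one hydrogen and the hydroxyl-bearing carbon, while N4 bears one hydrogen. C6 now bears two hydroxyl groups, one of them made up of O3 and H4, and also the amide carbon C5 and the hydroxyl-bearing carbon. The two barriers are taken from the minimum at the reactant end of the path; one level serves throughout, B3LYP-D3(BJ)/def2-SVP in the gas phase, for geometries and harmonic frequencies too; in this class one molecule passes through the saddle point. At absolute zero the vibrations still hold energy, the zero-point energy; its change up to the saddle point corrects the electronic barrier. -3.4 kcal/mol: that is the correction of this step, whose barrier is 68.3 kcal/mol in electronic energy and 64.9 kcal/mol with zero-point energy. Among 53 steps of this class the correction runs from -4.6 kcal/mol to -1.9 kcal/mol in four cases of five, with -3.3 kcal/mol as its median; the step told here lies inside that range. With only the electronic barrier of a further step in hand: take off 3.3 kcal/mol, keep 1.4 kcal/mol as margin; at least four of five counted steps lay inside. Here: 68.3 kcal/mol less 3.3 kcal/mol leaves 65.0 kcal/mol, against 64.9 kcal/mol computed: 0.1 kcal/mol apart, inside the margin.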